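The step as drawn is `C/C(C1CCC1)=[C:6]1/[CH2:1][C:5](=O)[O:9]1>>CC(C1CCC1)=[C:6]=[O:9].O=[C:5]=[CH2:1]`.

The step drawn here, read from left to right, is a [2+2] cycloreversion of a 4-alkylidene beta-lactone to two ketenes.

What sits on and next to the atoms whose bonds change? C6 carries, outside the ring, a double bond to a carbon that bears a methyl group and a cyclobutyl group. C1 is a methylene carbon. C5 bears a carbonyl oxygen, and O9 links C5 to C6.

What is the reactant's skeleton? It is a four-membered ring made of C6, C1, C5 and O9, with the carbonyl group and the alkylidene group as its two exocyclic double bonds.

Which bonds are lost? C1-C6 breaks and C5-O9 breaks; these two ring bonds share no atom.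

Which bonds are strengthened? C1-C5 rises to a double bond, and O9-C6 rises to a double bond.

What are the two products? One is `CC(=[C:6]=[O:9])C1CCC1`, a ketene with C6 as its central carbon, O9 as its oxygen, and the carbon with the methyl and cyclobutyl groups at its substituted end. The other is `[CH2:1]=[C:5]=O`, the unsubstituted ketene, with C5 as its central carbon and C1 as its methylene end.

As its zero a barrier has the reactant at its lowest located minimum; the level is B3LYP-D3(BJ)/def2-SVP throughout, and the kind of energy is electronic; nothing was optimised in a solvent model: the gas-phase geometries are kept, and the energy in such a model is computed on them as they are.

From the gas phase to a conductor-like polarizable continuum model of acetonitrile this step's barrier goes from 51.5 kcal/mol to 46.4 kcal/mol, a shift of -5.1 kcal/mol with the change of medium.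

Looking at all 55 counted steps of this class, the shift of the barrier has -4.7 kcal/mol as its median and -7.1 kcal/mol to -2.9 kcal/mol as the span of eight in ten; this step is one of the counted; it lies within that span.

If a further step of this class is in question, the barrier in the gas phase less 4.7 kcal/mol serves as the estimate of the one in the conductor-like model of acetonitrile, in most cases within 2.4 kcal/mol (so far does the span reach from its median); that margin is on the change of medium alone; with 2.4 kcal/mol of margin on 4.7 kcal/mol, eight cases of ten share the sign of the shift, while its size runs from -7.1 kcal/mol to -2.9 kcal/mol.

This step's barrier by the rule is 51.5 kcal/mol less 4.7 kcal/mol, which is 46.8 kcal/mol; the calculation in the conductor-like model of acetonitrile gives 46.4 kcal/mol; the two lie 0.4 kcal/mol apart, inside the margin; the barrier in the gas phase, left as it is, lies 5.1 kcal/mol from the value computed in the conductor-like model of acetonitrile.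

How often such an estimate holds was counted on some computed cases of the class; for further cases it may hold less often.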